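The forecaster could see the drawn structures and the bonds that change, but it could see no computed number. The reaction as drawn is `Cl/[CH:4]=[CH:9]/[CH:6]=[O:2].CO[C:8]1=[CH:1]CCCC1>>CO[C@@:8]12CCCC[C@@H:1]1[C@H:4](Cl)[CH:9]=[CH:6][O:2]2`.

The step drawn here, read from left to right, is a hetero-Diels-Alder reaction of a heterodiene with an alkene. The ring that holds the reacting double bond sits under the diene's two inner atoms, and the group on that ring's reacting carbon points away from them. Partner A is `[O:2]=[CH:6]/[CH:9]=[CH:4]/Cl`, which bears O2, C4, C6 and C9, and partner B is `CO[C:8]1=[CH:1]CCCC1`, which bears C1 and C8.

Reading the drawing as any synthetic chemist would, two bonds form, C4-C1 and O2-C8. C1-C8 drops to a single bond, and so do C4-C9 and C6-O2, while C9-C6 rises to a double bond. C4 carries the chlorine and C8 carries the methoxy group. The product holds a new ring of six atoms with O2 in it.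

The forecaster reasoned that partner A should be short of electrons. It thought the chlorine on C4 and the carbonyl oxygen would both pull electrons from the chain. The forecaster judged that the methoxy group on C8 should push electrons onto C1. It reasoned that C1 would attack C4, and that O2 would close onto C8. That pairing would make C8 a carbon able to carry positive charge, the forecaster argued.

From there the forecaster expected C4-C1 to be well advanced at the transition state, while O2-C8 should lag far behind. The forecaster argued that the methoxy group would hinder the approach of the oxygen, and that it would make a long O2-C8 bond comfortable. The forecaster thought the two partners should react readily. It reasoned that uneven bond making would lower the cost of the climb. It concluded that one bond running ahead of the other would still leave the transition state central overall.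

Now to the calculation, and first to the orbitals the two partners bring. Partner B has the HOMO of partner B at -5.7 eV at B3LYP-D3(BJ)/def2-SVP and the LUMO of partner B at 0.8 eV at B3LYP-D3(BJ)/def2-SVP. Partner A has the HOMO of partner A at -7.3 eV at B3LYP-D3(BJ)/def2-SVP and the LUMO of partner A at -2.3 eV at B3LYP-D3(BJ)/def2-SVP. Each partner can pair its filled orbital with the empty one of the other. The gap from the HOMO of partner A to the LUMO of partner B at B3LYP-D3(BJ)/def2-SVP, 8.1 eV, is larger than the gap from the HOMO of partner B to the LUMO of partner A at B3LYP-D3(BJ)/def2-SVP, 3.5 eV.

Next comes the energy of the step. The level is ωB97M-V/def2-TZVP//B3LYP-D3(BJ)/def2-SVP in the gas phase, the energies are given in electronic energy and a barrier is counted from the complex of the two partners, unless something else is named. The path runs in one stage. Across the whole step the calculation has a -30.6 kcal/mol reaction energy in electronic energy between the minima at the two ends of the path at ωB97M-V/def2-TZVP//B3LYP-D3(BJ)/def2-SVP in the gas phase. Climbing to the saddle point takes a 20.2 kcal/mol barrier in electronic energy above the complex of the two partners at ωB97M-V/def2-TZVP//B3LYP-D3(BJ)/def2-SVP in the gas phase. The blind forecast of 16.0 kcal/mol for the barrier in electronic energy above the complex of the two partners at ωB97M-V/def2-TZVP//B3LYP-D3(BJ)/def2-SVP in the gas phase turned out 4.2 kcal/mol too low.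

Then the geometry, with the finished ring as the yardstick. The ring has C4-C1 at 1.53 Å at the product end of the path and O2-C8 at 1.44 Å. The optimised saddle point has C4-C1 at 1.96 Å at the transition state. The forecast of 2.10 Å for C4-C1 turned out 0.14 Å too long, which counts as a hit. The same structure shows O2-C8 at 2.50 Å. The forecast of 2.70 Å for O2-C8 turned out 0.20 Å too long.

Bond orders and charges give a second look at that structure. The charges are IAO charges and the bond orders are of Wiberg's kind, in the IAO basis, at B3LYP-D3(BJ)/def2-SVP. The two new bonds stand at C4-C1 with a bond order of 0.53 at the transition state and O2-C8 with a bond order of 0.13. The chain of partner A has C9-C6 with a bond order of 1.34, C4-C9 with a bond order of 1.32 and C6-O2 with a bond order of 1.55. The reacting bond of partner B stands at C1-C8 with a bond order of 1.32.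

For the charges, each atom is best read against its own starting value. Partner B has -0.22 e on C1 at the reactant end of the path against -0.17 e on C1 at the transition state, and its other reacting carbon has 0.18 e on C8 at the reactant end of the path against 0.30 e on C8 at the transition state. Partner A has -0.41 e on O2 at the reactant end of the path against -0.52 e on O2 at the transition state. Its chlorine-bearing carbon has -0.07 e on C4 at the reactant end of the path against -0.05 e on C4 at the transition state. Between the two molecules, partner B has given up 0.37 e of charge at the transition state.

How far have the new bonds come? C4-C1 has covered 53% of the way to its product bond order at the transition state. O2-C8 has covered 15% of the way to its product bond order. The two forming bonds have made 34% of their change in bond order on average. Along the path O2-C8 lags behind C4-C1. As for where the saddle point stands on the path, the blind forecast that the transition state would be central does not hold: the saddle point is early.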